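Look at the two starting materials as drawn before you think about any energy. The hydroxy member is `N/[CH:8]=[C:1](\O)[N:9]=[C:6]=O` and the methyl member is `C/[C:1]([N:9]=[C:6]=O)=[CH:8]\N`. In both you find a carbon-carbon double bond, C1-C8, with an amino group on C8 and an isocyanate nitrogen, N9, on C1. The isocyanate carbon is C6, and it carries the terminal oxygen. What has to happen? Follow `N/[CH:8]=[C:1](\O)[N:9]=[C:6]=O>>N[CH:8]1[C:6](=O)[N:9]=[C:1]1O`. C8-C6 forms, and that closes a ring of four atoms in the product: C8, C6, N9 and C1. In the drawings C1-C8 drops to a single bond, C1-N9 rises to a double bond, and N9-C6 drops to a single bond.

Where does the one change sit? It sits on C1, where a hydroxy group stands in one member and a methyl group in the other. C1 is one of the reacting atoms, yet it has no part in the new bond. It is joined directly to C8, which does take part, and to N9. The amino group on C8 and the oxygen on C6 are the same in both members.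

That leaves you with three questions. What does the exchange on C1 do to the barrier? How long is the new bond at each transition state? Where does each step end?

You need a convention before any energy is named: barriers are counted from the minimum at the reactant end of the path; unless something else is named they are given in electronic energy, in the gas phase, at ωB97M-V/def2-TZVP//B3LYP-D3(BJ)/def2-SVP. On the barrier, the calculation finds that from the methyl member to the hydroxy member the barrier in electronic energy above the minimum at the reactant end of the path at ωB97M-V/def2-TZVP//B3LYP-D3(BJ)/def2-SVP in the gas phase goes down by 6.5 kcal/mol, from 35.4 kcal/mol to 28.9 kcal/mol.

Now turn to the two saddle points, where the reacting atoms form a ring of four atoms. The bond to ask about is C8-C6, the only one that is newly made. In the optimised structures, C8-C6 at the transition state of the methyl member, 2.01 Å, is shorter than that bond at the transition state of the hydroxy member, 2.07 Å. As for the position along the path, the transition state is central in both members.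

Where does the step end? For the closed rings, the reaction energy in electronic energy between the minima at the two ends of the path at ωB97M-V/def2-TZVP//B3LYP-D3(BJ)/def2-SVP in the gas phase for the hydroxy member, 5.8 kcal/mol, is lower than that for the methyl member, 13.8 kcal/mol.

You have the two barriers and the two lengths side by side. Which C8-C6 distance goes with which barrier in this pair?

In this pair the lower barrier in electronic energy above the minimum at the reactant end of the path at ωB97M-V/def2-TZVP//B3LYP-D3(BJ)/def2-SVP in the gas phase goes with the longer C8-C6 distance at the transition state.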